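Which groups sit at the reacting atoms? In `N#CC[C@H]1C[C@@H:1]2[N:2]=[N:9][C@H:5]1[CH:7]=[N:4]2>>N#CC[C@H]1C[CH:1]=[N:4][CH:7]=[CH:5]1.[N:9]#[N:2]`, the bridgehead carbons C1 and C5 each bear one hydrogen, C1 is joined to a ring methylene, and C5 is joined to the ring carbon that carries the cyanomethyl group.

The step drawn here, read from left to right, is a retro-Diels-Alder loss of dinitrogen from the bridged adduct of an azine and an alkene or allene.

What is the reactant? It is a bicyclic molecule in which three bridges of two atoms each link C1 and C5. One bridge is the nitrogen pair N2 and N9, joined by a double bond. One is C7 and N4, also joined by a double bond. The third is the methylene and the carbon with the cyanomethyl group.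

Which bonds break? Two bonds break, C5-N9 and N2-C1, and the nitrogen pair stands free as dinitrogen. In that molecule N9-N2 rises to a triple bond.

What is new in the other product? It is a six-membered ring with one nitrogen. There C1-N4 rises to a double bond, C5-C7 rises to a double bond, and N4-C7 drops to a single bond.

Both barriers start from the reactant at its lowest located minimum; B3LYP-D3(BJ)/def2-SVP, gas phase, is the level of geometries, harmonic frequencies and energies alike; in this class one molecule passes through the saddle point. The energy that vibrations keep at absolute zero, the zero-point energy, differs between starting point and saddle point: that difference is added to the electronic barrier. This step has an electronic barrier of 7.8 kcal/mol; with zero-point energy it stands at 5.8 kcal/mol: a correction of -2.0 kcal/mol. The class is counted over 562 steps: their median correction is -1.9 kcal/mol, and four in five of them fall between -2.0 kcal/mol and -1.7 kcal/mol; the step told here lies at the lower end of that range. With only the electronic barrier of a further step in hand: take off 1.9 kcal/mol, keep 0.2 kcal/mol as margin; at least four of five counted steps lay inside. Checked on this step itself: 5.9 kcal/mol from the rule, 5.8 kcal/mol from the calculation, a distance of 0.1 kcal/mol, inside the margin.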